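On seeing `Clc1cccc([N:8]=[N+:4]=[N-:9])c1.N#C[C:5](C#N)=[CH2:6]>>N#C[C:5]1(C#N)[N:9]=[N:4][N:8](c2cccc(Cl)c2)[CH2:6]1`, the forecaster thought that the two molecules were strongly polarized and that the two new bonds should not form in step.

As drawn, from left to right, this step is a 1,3-dipolar cycloaddition of an azide to an alkene.

Partner A is `[N-:9]=[N+:4]=[N:8]c1cccc(Cl)c1`, which bears N4, N8 and N9, and partner B is `[CH2:6]=[C:5](C#N)C#N`, which bears C5 and C6. N8 bears the chloroaryl ring, C5 bears both cyano groups, and C6 is the methylene end. Two bonds form, N8-C6 and N9-C5. The product is a five-membered ring.

Which end of each partner should bond sooner? The forecaster reasoned that the two cyano groups on C5 would pull electron density away from C6 and make C6 the electrophilic end. It expected N8 to donate to C6, with the chloroaryl ring stabilizing the positive charge that would develop on the nitrogen side. The forecaster argued that N9-C5 should lag because the nucleophilicity at that end would stay low until the ring was almost closed. The forecaster pictured N8-C6 as fairly short at the transition state and N9-C5 as still stretched.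

How hard should the climb be? The forecaster reasoned that the pull of the two cyano groups and the help of the aryl ring would keep the barrier down, while the weakly activated azide and the count from the complex should push it back up.

Where on the path should the transition state stand? The forecaster reasoned that one bond would be well advanced and that the other would be barely begun. It concluded that the transition state should stand centrally between reactant and product.

Now to the calculation, and to the form of the path. The path has a single stage. Its transition state carries a single imaginary frequency of 449i cm-1.

How long are the forming bonds at that point? In the optimised structure the calculation has N8-C6 at 1.92 Å at the transition state. The forecast of 2.05 Å for N8-C6 was 0.13 Å too long, which counts as a hit. The same structure has N9-C5 at 2.38 Å. The forecast of 2.55 Å for N9-C5 was 0.17 Å too long. For comparison, the closed ring has N8-C6 at 1.46 Å at the product end of the path and N9-C5 at 1.54 Å.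

Which atoms move in the motion across the saddle point? Of the stretching of the two forming bonds in the imaginary mode, N8-C6 makes up 68%, and of the stretching of the two forming bonds in the imaginary mode, N9-C5 makes up 32%.

The next question concerns the electrons shared between the atoms. For what comes here, the charges are IAO charges and the bond orders are of Wiberg's kind, in the IAO basis, at B3LYP-D3(BJ)/def2-SVP. The two new bonds appear as N8-C6 with a bond order of 0.47 at the transition state and N9-C5 with a bond order of 0.24. Two bonds present in the reactants also appear, as C6-C5 with a bond order of 1.38 and N9-N4 with a bond order of 2.20. N8-C6 has made 48% of its change in bond order, and N9-C5 has made 26% of its change in bond order. The two forming bonds have made 37% of their change in bond order on average. The balance between the two comes out as a synchronicity of 0.71 at the transition state. The blind forecast that the transition state would be central does not hold: this is an early transition state.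

Where has the charge gone by this point? Partner A has given up 0.14 e of charge at the transition state, and partner B has taken up 0.14 e of charge at the transition state. Atom by atom, the path runs from -0.26 e on N8 at the reactant end of the path to -0.13 e on N8 at the transition state. On the alkene, it runs from -0.06 e on C5 at the reactant end of the path to -0.12 e on C5 at the transition state.

That leaves the energies. Unless the sentence names something else, read every energy as electronic energy at ωB97M-V/def2-TZVP on geometries from B3LYP-D3(BJ)/def2-SVP in the gas phase and every barrier as measured from the complex of the two partners.

Which frontier orbitals face each other across the smaller gap? Partner A has the HOMO of partner A at -6.6 eV at B3LYP-D3(BJ)/def2-SVP and the LUMO of partner A at -1.4 eV at B3LYP-D3(BJ)/def2-SVP. Partner B has the HOMO of partner B at -8.6 eV at B3LYP-D3(BJ)/def2-SVP and the LUMO of partner B at -3.0 eV at B3LYP-D3(BJ)/def2-SVP. Of the two pairings, the gap from the HOMO of partner A to the LUMO of partner B at B3LYP-D3(BJ)/def2-SVP, 3.6 eV, is smaller than the gap from the HOMO of partner B to the LUMO of partner A at B3LYP-D3(BJ)/def2-SVP, 7.3 eV.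

What does it cost to bend each partner into its shape at the saddle point? The electronic distortion energy of partner A at B3LYP-D3(BJ)/def2-SVP in the gas phase, 16.9 kcal/mol, is larger than that of partner B, 8.7 kcal/mol. Opposite these costs stands an electronic interaction energy of -14.5 kcal/mol between the two distorted partners at the transition state at B3LYP-D3(BJ)/def2-SVP in the gas phase.

What does the ring closure deliver once it is complete? The calculation arrives at a reaction energy that comes to -15.8 kcal/mol between the minima at the two ends of the path, in electronic energy at ωB97M-V/def2-TZVP//B3LYP-D3(BJ)/def2-SVP in the gas phase.

The last question is the height of the climb. One count of it gives a barrier that comes to 11.2 kcal/mol above the separated molecules, in electronic energy at B3LYP-D3(BJ)/def2-SVP in the gas phase. The second count gives a barrier that comes to 20.4 kcal/mol above the complex of the two partners, in electronic energy at ωB97M-V/def2-TZVP//B3LYP-D3(BJ)/def2-SVP in the gas phase. The blind forecast of 16.0 kcal/mol for the barrier in electronic energy above the complex of the two partners at ωB97M-V/def2-TZVP//B3LYP-D3(BJ)/def2-SVP in the gas phase was 4.4 kcal/mol too low.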